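Start with what the forecaster could see: the two structures, the bonds that change, the level and the medium. What it could not see was a single number from the calculation. You get the same view now: `COC(=O)[N:6]=[N+:8]=[N-:7].COC(OC)[C:4]#[CH:1]>>COC(=O)[n:6]1[n:8][n:7][cH:1][c:4]1C(OC)OC`. As drawn, from left to right, this step is a 1,3-dipolar cycloaddition of an azide to an alkyne. Partner A is `COC(=O)[N:6]=[N+:8]=[N-:7]`, which bears N6, N7 and N8, and partner B is `[CH:1]#[C:4]C(OC)OC`, which bears C1 and C4.

Read the drawing with me. N6 carries the methoxycarbonyl group, N8 is the middle nitrogen of the chain and N7 is its far end. On the other molecule, C4 bears the carbon with the two methoxy groups and C1 bears a hydrogen. The new bonds are N6-C4 and N7-C1. The product holds a five-membered ring.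

What can you reason out from that alone? The forecaster reasoned that N6 meeting C4 would be the less favourable pairing, with a substituent at both ends. It expected the bond between the two unsubstituted ends to be the shorter at the transition state and N6-C4 to be the longer. The forecaster pictured a transition state balanced between reactants and product. That transition state should sit neither early nor late. And the height of the barrier? The forecaster reasoned that the methoxycarbonyl group would pull electron density out of the azide and bring the barrier down somewhat. The pairing of N6 with C4 should push it back up a little. The forecaster judged the net of the two and committed itself to one value.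

Now open the calculation, and take the saddle point bond by bond. The optimised structure has an N6-C4 distance of 2.21 Å at the transition state. The forecast of 2.32 Å for N6-C4 proved 0.11 Å too long, which counts as a hit. Turn to the other forming bond, where the same structure has an N7-C1 distance of 2.13 Å. The forecast of 2.17 Å for N7-C1 proved 0.04 Å too long, which counts as a hit. Compare those distances with the finished ring, which has an N6-C4 distance of 1.37 Å at the product end of the path and an N7-C1 distance of 1.37 Å.

How far have the bonds come at the saddle point? The bond orders are of Wiberg's kind, in the IAO basis and the charges are IAO charges, at B3LYP-D3(BJ)/def2-SVP. In those terms the structure shows an N6-C4 bond order of 0.25 at the transition state and an N7-C1 bond order of 0.32. Inside the two partners it shows an N8-N7 bond order of 2.17 and a C4-C1 bond order of 2.54. Now express the forming bonds as a share of their journey: N6-C4 has covered 21% of the way to its product bond order, and N7-C1 has covered 25% of the way to its product bond order. On average the two forming bonds stand at 23% of their change in bond order. The blind forecast that the transition state would be central does not hold: the saddle point is early.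

Now the energies. The level is M06-2X/def2-TZVP//B3LYP-D3(BJ)/def2-SVP in the gas phase, the energies are given in electronic energy and a barrier is counted from the separated molecules, unless something else is named. Begin with the frontier orbitals, which you can set side by side. Partner A has the HOMO of partner A at -8.2 eV at B3LYP-D3(BJ)/def2-SVP and the LUMO of partner A at -1.5 eV at B3LYP-D3(BJ)/def2-SVP. Partner B has the HOMO of partner B at -7.4 eV at B3LYP-D3(BJ)/def2-SVP and the LUMO of partner B at 0.7 eV at B3LYP-D3(BJ)/def2-SVP. Which orbital pair lies nearest? The gap from the HOMO of partner B to the LUMO of partner A at B3LYP-D3(BJ)/def2-SVP, 5.9 eV, is smaller than the gap from the HOMO of partner A to the LUMO of partner B at B3LYP-D3(BJ)/def2-SVP, 8.8 eV. What happens to the charge between the partners? Partner A has taken up 0.06 e of charge at the transition state, and partner B has given up 0.06 e of charge at the transition state.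

What does it cost to bring the two molecules into their saddle-point shapes? The electronic distortion energy of partner B at B3LYP-D3(BJ)/def2-SVP in the gas phase, 7.2 kcal/mol, is smaller than that of partner A, 21.3 kcal/mol. Then comes the interaction between the two. The 21.3 kcal/mol of electronic energy to distort partner A, the 7.2 kcal/mol of electronic energy to distort partner B and the electronic interaction energy of -17.4 kcal/mol between them add up to the barrier of 11.1 kcal/mol in electronic energy above the separated molecules at B3LYP-D3(BJ)/def2-SVP in the gas phase. For the step as a whole, the calculation has a -64.6 kcal/mol reaction energy in electronic energy between the separate, relaxed molecules of the two sides at M06-2X/def2-TZVP//B3LYP-D3(BJ)/def2-SVP in the gas phase.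

How high is the climb in the calculation? On the geometries optimised at B3LYP-D3(BJ)/def2-SVP, the saddle point's and those of the minima on both sides, the barrier in electronic energy above the separated molecules in the gas phase comes to 11.1 kcal/mol at B3LYP-D3(BJ)/def2-SVP, 18.3 kcal/mol at M06-2X/6-311+G(d,p), 15.6 kcal/mol at M06-2X/6-31G(d), 20.9 kcal/mol at ωB97X-D/def2-TZVP and 21.2 kcal/mol at M06-2X/def2-TZVP. The blind forecast of 24.5 kcal/mol for the barrier in electronic energy above the separated molecules at M06-2X/def2-TZVP//B3LYP-D3(BJ)/def2-SVP in the gas phase proved 3.3 kcal/mol too high.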